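`C[C:6]#[N+:4][S-:9].CC(C)N(C)[C:3]#[N:7]`

Start with the four bonds that change, C6-N7, S9-C3, C6-N4 and N7-C3, in this reaction: `C[C:6]#[N+:4][S-:9].CC(C)N(C)[C:3]#[N:7]>>CC(C)N(C)[c:3]1[s:9][n:4][c:6](C)[n:7]1`. The step drawn here, read from left to right, is a 1,3-dipolar cycloaddition of a nitrile sulfide to a nitrile.

What are you looking at on the left? One molecule is `C[C:6]#[N+:4][S-:9]`, a chain of three heavy atoms: C6, N4 and S9. C6 carries a methyl group and is joined to N4 by a triple bond. N4 has the formal positive charge and a single bond to S9, and S9 has the formal negative charge. The ends of that chain are therefore C6 and S9.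

The other molecule is `CC(C)N(C)[C:3]#[N:7]`. Its cyano group is the triple bond N7-C3, and N7 is bonded to nothing else. C3 is bonded to an amine nitrogen, which carries a methyl group and an isopropyl group.

Which atom meets which? C6-N7 forms, joining the carbon end of the chain to the cyano nitrogen. S9-C3 forms, joining the sulfur end to the cyano carbon. Two bonds form, and as drawn none breaks. And the two triple bonds? C6-N4 and N7-C3 are drawn as triple bonds on the left and as ring bonds on the right, with each pair of atoms still joined. The nitrogen-sulfur bond of the chain stays.

The product, `C[c:6]1[n:4][s:9][c:3](N(C)C(C)C)[n:7]1`, has a new five-membered thiadiazole ring. C3 now bears S9 and N7 along with the amine nitrogen, C6 bears N4 and N7 along with its methyl group, and the formal charges on N4 and S9 are gone.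

Electronic energies in the gas phase, barriers from the separated molecules; both levels on geometries from B3LYP-D3(BJ)/def2-SVP. This step's barrier reads 3.0 kcal/mol at B3LYP-D3(BJ)/def2-SVP and 6.0 kcal/mol at B3LYP-D3(BJ)/def2-TZVP, a move by +3.0 kcal/mol. In its class, 30 steps computed alike, the same change comes to +3.0 kcal/mol in the median and to between +2.1 kcal/mol and +3.5 kcal/mol in eight of ten: this step lies inside that span. For a next step of this class computed alike: add the class's median to the barrier at B3LYP-D3(BJ)/def2-SVP and allow for 0.9 kcal/mol: in eight of ten or more of these steps the sum lay that near the barrier at B3LYP-D3(BJ)/def2-TZVP. For this step too the sum came within the allowance: 6.0 kcal/mol, 0.0 kcal/mol from its barrier at B3LYP-D3(BJ)/def2-TZVP; taken as it is, the barrier at B3LYP-D3(BJ)/def2-SVP misses that at B3LYP-D3(BJ)/def2-TZVP by 3.0 kcal/mol; this step is itself among the 30 steps counted.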